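Every bond, both ring systems and all substituents stay the same on both sides of this step. `n1(C)c2[c:3]([cH:1]ccc2)[c:9]([n:8]1)-[c:6]1[c:2](c(Cl)c(OCC(O)=O)c[cH:4]1)[Cl:7]` The moving part is C6-C9, the bond from C9 of the five-membered ring in the fused bicycle to C6 of the benzene ring. A methyl group sits on the other nitrogen of the five-membered ring, and the benzene ring also bears a second chlorine and an ether side chain ending in a carboxylic acid. The step is the passage of two linked aromatic rings through a common plane. Of the four atoms beside the axis, C4 bears a hydrogen, C2 bears a chlorine, N8 is bare and C3 belongs to a fused ring. In the flat form C2 lines up with N8, and C4 with C3. The neural network potential OrbMol v2 produced the energies and geometries.

The forecaster, with only the drawing and the motion in hand, set aside the second chlorine, the ether side chain and the remote methyl group as too far away to matter beyond small electronic effects. In the flat form Cl7 would lie beside N8, and although the absence of a hydrogen on N8 spared that contact some crowding, the forecaster still counted on repulsion between the lone pairs of chlorine and nitrogen. At the other edge H4 was judged to push against the peri hydrogen H1 in a real clash, with the wide exterior angles of the five-membered ring easing both contacts somewhat. Conjugation between the rings favoured flatness but seemed unable to overcome both penalties, so the minimum was taken to be clearly twisted, a little less than in a doubly ortho-substituted biaryl and much more than in the unsubstituted parent. Passing through the plane was seen to cost both contacts at once, partly repaid by regained conjugation and by in-plane bending of the bonds. This passage looked the easier of the two flat ones, as the alternative would push chlorine into H1, and the forecaster settled on a modest barrier.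

The potential mimics ωB97M-V/def2-TZVPD. The calculation follows the rotation from the start through the saddle point to the end. The angle between the two ring planes goes from about 55° at the start to 0° in the transition structure and to about 60° at the end. For the twist at the start the guess stood at 50°, about 5° too narrow. At the transition state the dihedral angle C2-C6-C9-C3 comes to 180°. At the start C6-C9 is 1.47 Å, at the transition state 1.48 Å, at the end 1.47 Å. The angle C6-C9-N8 runs from 123° through 121° in the transition structure to 123°. Two contacts mark the edges of the molecule during the passage. Where C2 passes N8, the nearest approach is Cl7···N8 at 2.86 Å. Where C4 passes C3, H4···H1 closes to 1.80 Å at the transition state. Barriers count from the starting minimum, as gas-phase electronic energy. The path runs through a saddle point 5.4 kcal/mol above the start. The barrier comes from a single initial conformer. The guess of 4.5 kcal/mol for the barrier turned out 0.9 kcal/mol too low. The end lies at 0.0 kcal/mol against the start, which counts as level. Only this passage was computed, not the one that brings C2 past C3.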